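`O[CH:6]=[O:9].C[CH2:3][OH:8]`

The bond O8-C6 has to form, the bond C3-O9 has to form and the bond C3-O8 has to break, in `O[CH:6]=[O:9].C[CH2:3][OH:8]>>C[CH2:3][O:9][CH:6](O)[OH:8]`. The steps classed with this one are steps that start from two molecules, taken from a public data set and computed anew; they share one pattern of bonds with it: two carbon-oxygen bonds form, a carbon-oxygen bond breaks and a carbon-oxygen double bond becomes a single bond. For the class it counts which bonds change and which of them share an atom, nothing else in the molecules; no member has more than 10 non-hydrogen atoms.

Formic acid, `O[CH:6]=[O:9]`, brings C6, its one carbon, which carries a hydrogen, a hydroxyl group and O9 on a double bond. That C6-O9 link is the one double bond in either starting molecule. Ethanol, `C[CH2:3][OH:8]`, brings C3, a methylene carbon with a methyl group on it, and O8, the hydroxyl oxygen on C3. Both molecules are neutral. Two molecules go in and one comes out, with no atom lost.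

The bond C3-O8 breaks, and O8 ends up on the formic acid carbon, where the new bond O8-C6 forms. C3 is bonded to O9 instead, through the new bond C3-O9. C6-O9 drops to a single bond. At the saddle point, C3, O8, C6 and O9 form a ring of four atoms.

In the product, `C[CH2:3][O:9][CH:6](O)[OH:8]`, C6 bears two hydroxyl groups, a hydrogen and O9, and O9 links C6 to the ethyl group through C3.

The geometries come from B3LYP-D3(BJ)/def2-SVP; the barriers, electronic energies in the gas phase, count from the separated molecules. 75.1 kcal/mol at M06-2X/def2-TZVP, 71.8 kcal/mol at ωB97M-V/def2-TZVP: this step's barrier moves by -3.3 kcal/mol between the two. Over 102 steps of the class, computed alike, that change has a median of -2.1 kcal/mol; its middle eight tenths run from -3.4 kcal/mol to -1.1 kcal/mol: this step lies inside that span. In eight of ten or more of these steps the class's median, added to the barrier at M06-2X/def2-TZVP, gave the barrier at ωB97M-V/def2-TZVP to within 1.3 kcal/mol: on a next step of the class computed alike allow for that much. Two distances for this step: 3.3 kcal/mol between its barriers at M06-2X/def2-TZVP and at ωB97M-V/def2-TZVP as they stand, 1.2 kcal/mol once the median is added (73.0 kcal/mol): the latter is within the allowance. This step is itself among the 102 steps counted.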